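`COC(=O)c1ccc([C:4](=[O:5])[N:8](C)[SiH3:1])cc1`

As drawn, the carbon C4 carries the oxygen O5, the nitrogen N8 and a benzene ring, and the para position of that ring holds a methyl ester group. Besides C4, N8 bears a methyl group and a silyl group, whose silicon is Si1. The step is drawn as `COC(=O)c1ccc([C:4](=[O:5])[N:8](C)[SiH3:1])cc1>>COC(=O)c1ccc(/[C:4]([O:5][SiH3:1])=[N:8]\C)cc1`. As drawn, from left to right, this step is a 1,3-shift of a silyl group from nitrogen to oxygen. Both N8 and O5 are attached to C4, so the reacting unit is made up of Si1, N8, C4 and O5. Reading the two sides against each other, the Si1-O5 bond forms and the Si1-N8 bond breaks; the C4-O5 bond drops to a single bond and the N8-C4 bond rises to a double bond. How high is the saddle point between these two structures? What number does it carry in each kind of energy? And where does the step end, relative to its start?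

A number needs a convention: unless something else is named, an energy here is an electronic energy at ωB97M-V/def2-TZVP on geometries from B3LYP-D3(BJ)/def2-SVP in the gas phase, and a barrier is counted from the reactant at its lowest located minimum. The calculation gives a barrier in electronic energy above the reactant at its lowest located minimum at ωB97M-V/def2-TZVP//B3LYP-D3(BJ)/def2-SVP in the gas phase that comes to 10.4 kcal/mol. The first correction to this bare electronic figure is vibrational. Zero-point energy is the energy that the vibrations of a molecule keep even in their lowest quantum state. With this term the step has a barrier in electronic energy with zero-point energy above the reactant at its lowest located minimum at ωB97M-V/def2-TZVP//B3LYP-D3(BJ)/def2-SVP in the gas phase that comes to 10.0 kcal/mol. Going from electronic energy to electronic energy with zero-point energy at B3LYP-D3(BJ)/def2-SVP in the gas phase moves the barrier, counted from the reactant at its lowest located minimum, by 0.4 kcal/mol, which counts as about the same.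

Thermal terms come next, and the enthalpy scale places the step at a barrier in enthalpy above the reactant at its lowest located minimum at ωB97M-V/def2-TZVP//B3LYP-D3(BJ)/def2-SVP in the gas phase that comes to 9.6 kcal/mol. Going from electronic energy to enthalpy at B3LYP-D3(BJ)/def2-SVP in the gas phase moves the barrier, counted from the reactant at its lowest located minimum, by 0.8 kcal/mol, which counts as about the same. Free energy is the next kind, and here the step has a barrier in free energy (harmonic, 1 atm) above the reactant at its lowest located minimum at ωB97M-V/def2-TZVP//B3LYP-D3(BJ)/def2-SVP in the gas phase that comes to 10.3 kcal/mol. Going from electronic energy to free energy (harmonic, 1 atm) at B3LYP-D3(BJ)/def2-SVP in the gas phase moves the barrier, counted from the reactant at its lowest located minimum, by 0.1 kcal/mol, which counts as about the same. The treatment of low modes is a further setting, and the Grimme form yields a barrier in free energy (low modes after Grimme, 1 atm) above the reactant at its lowest located minimum at ωB97M-V/def2-TZVP//B3LYP-D3(BJ)/def2-SVP in the gas phase that comes to 10.3 kcal/mol. The standard state remains. With harmonic modes, the calculation arrives at a barrier in free energy (harmonic, 1 M) above the reactant at its lowest located minimum at ωB97M-V/def2-TZVP//B3LYP-D3(BJ)/def2-SVP in the gas phase that comes to 10.3 kcal/mol. With the Grimme form, the step shows a barrier in free energy (low modes after Grimme, 1 M) above the reactant at its lowest located minimum at ωB97M-V/def2-TZVP//B3LYP-D3(BJ)/def2-SVP in the gas phase that comes to 10.3 kcal/mol.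

That leaves the end of the path, the structure with Si1 on O5. The step has a reaction energy of 3.0 kcal/mol in electronic energy between the minima at the two ends of the path at ωB97M-V/def2-TZVP//B3LYP-D3(BJ)/def2-SVP in the gas phase. The geometry method finds a reaction energy of 4.6 kcal/mol in electronic energy between the minima at the two ends of the path at B3LYP-D3(BJ)/def2-SVP in the gas phase.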